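`CC(C)O[C@H:7]([CH:8]=[CH2:5])[O:9][C:1](C(F)(F)F)=[NH:4]`

N4-C5 has to be made and O9-C7 has to be broken, in this step: `CC(C)O[C@H:7]([CH:8]=[CH2:5])[O:9][C:1](C(F)(F)F)=[NH:4]>>CC(C)O/[CH:7]=[CH:8]/[CH2:5][NH:4][C:1](C(F)(F)F)=[O:9]`.

Reading the left side: C7 carries the isopropyl ether oxygen, O9 and the vinyl carbon C8, and C8 is double-bonded to C5. O9 is bonded to C1, which bears the trifluoromethyl group and is double-bonded to N4. Reading the right side: C1-O9 rises to a double bond, N4-C1 drops to a single bond, C7-C8 rises to a double bond and C8-C5 drops to a single bond. The step drawn here, read from left to right, is a [3,3]-sigmatropic rearrangement of an allylic imidate to an amide (the Overman type). At the saddle point the reacting atoms, N4, C1, O9, C7, C8 and C5, form a ring of six atoms, in the chair shape.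

The saddle point and the minima on both sides were optimised at B3LYP-D3(BJ)/def2-SVP. Every other level in these notes is a single point on those structures. Two things to pin down for later. How high does the barrier come out at each level? And how far does each single-point level stand from the geometry's own level?

For the bookkeeping, the setting, unless another is named: electronic energy, B3LYP-D3(BJ)/def2-SVP, the gas phase, with a barrier measured from the reactant at its lowest located minimum. The step starts from a barrier of 22.3 kcal/mol above the reactant at its lowest located minimum, in electronic energy at B3LYP-D3(BJ)/def2-SVP in the gas phase. The first single point gives a barrier of 28.5 kcal/mol above the reactant at its lowest located minimum, in electronic energy at M06-2X/6-311+G(d,p)//B3LYP-D3(BJ)/def2-SVP in the gas phase. The second single point gives a barrier of 29.0 kcal/mol above the reactant at its lowest located minimum, in electronic energy at ωB97X-D/def2-SVP//B3LYP-D3(BJ)/def2-SVP in the gas phase.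

Now the two ends of the path, imidate against amide, in the same order of levels. The optimised structures come with a reaction energy that comes to -18.2 kcal/mol between the reactant and the product, each at its lowest located minimum, in electronic energy at B3LYP-D3(BJ)/def2-SVP in the gas phase. The first single point gives a reaction energy that comes to -16.4 kcal/mol between the reactant and the product, each at its lowest located minimum, in electronic energy at M06-2X/6-311+G(d,p)//B3LYP-D3(BJ)/def2-SVP in the gas phase. The second gives a reaction energy that comes to -19.5 kcal/mol between the reactant and the product, each at its lowest located minimum, in electronic energy at ωB97X-D/def2-SVP//B3LYP-D3(BJ)/def2-SVP in the gas phase.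

Back to the saddle point, for the shifts, again in that order. With B3LYP-D3(BJ)/def2-SVP as the reference, M06-2X/6-311+G(d,p)//B3LYP-D3(BJ)/def2-SVP gives a barrier, counted from the reactant at its lowest located minimum, that is 6.2 kcal/mol higher, in electronic energy in the gas phase. And for the remaining level, with B3LYP-D3(BJ)/def2-SVP as the reference, ωB97X-D/def2-SVP//B3LYP-D3(BJ)/def2-SVP gives a barrier, counted from the reactant at its lowest located minimum, that is 6.7 kcal/mol higher, in electronic energy in the gas phase.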